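What could the forecaster see? Only the drawn structures, the list of changing bonds, the level and the medium. It saw no number from any calculation. I start where it started.

The reactant is `C/[CH:7]=[CH:8]\[CH2:2][O:5]/[CH:4]=[CH:9]/F`. The product is `C[C@H:7]([CH:8]=[CH2:2])[C@H:9](F)[CH:4]=[O:5]`. I trace the labelled atoms. C7 and C8 share a double bond. C8 is joined to the methylene carbon C2. C2 hangs on O5. O5 is joined to C4, and C4 is doubly bonded to C9. A methyl group sits on C7 and a fluorine on C9. In the product C9-C7 is a new bond. O5-C2 is lost. C4-O5 rises to a double bond, and I have an aldehyde. C2-C8 rises to a double bond as well. C9-C4 drops to a single bond. C8-C7 drops to a single bond. The reacting atoms make a ring of six at the transition state, and its shape here is a boat.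

Now the forecast. The forecaster reasoned that a boat ring should cost more than the chair for the same substrate. It thought that the methyl group on C7 would help the allyl part only weakly. It reasoned that the fluorine would make C9 a poorer partner for bond formation, which should raise the barrier and keep the forming bond longer. It expected the cis methyl group to add some further cost in the boat. The forecaster concluded that the barrier should stand noticeably above that of the unsubstituted chair case. On geometry, the forecaster expected the carbon-oxygen bond to be clearly stretched, while the carbon-carbon contact should still be much longer than a bond. It expected a saddle point balanced between the two ends of the path.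

I turn to the optimised saddle point. I take the forming bond. The structure shows C9-C7 measuring 2.51 Å at the transition state. The forecast of 2.25 Å for C9-C7 is 0.26 Å shorter than the calculated value. For scale, I note C9-C7 measuring 1.54 Å at the product end of the path.

I go on to the breaking bond. It starts with O5-C2 measuring 1.42 Å at the reactant end of the path. At the top I find O5-C2 measuring 2.04 Å at the transition state. On this distance: the forecast of 1.95 Å for O5-C2 is 0.09 Å shorter than the calculated value and counts as a hit.

How high is the climb? I need a convention: unless something else is named, an energy here is an electronic energy at M06-2X/def2-TZVP on geometries from B3LYP-D3(BJ)/def2-SVP in the gas phase, and a barrier is counted from the minimum at the reactant end of the path. With the geometries fixed I look at several functionals: keeping the structures of the saddle point and of the minima on both sides as B3LYP-D3(BJ)/def2-SVP gave them, the barrier in electronic energy above the minimum at the reactant end of the path in the gas phase is 27.5 kcal/mol at B3LYP-D3(BJ)/def2-SVP, 35.8 kcal/mol at M06-2X/6-31G(d), 31.2 kcal/mol at PBE0-D3(BJ)/def2-SVP, 33.1 kcal/mol at ωB97X-D/def2-TZVP and 34.8 kcal/mol at M06-2X/def2-TZVP. As to the height, the blind forecast of 34.0 kcal/mol for the barrier in electronic energy above the minimum at the reactant end of the path at M06-2X/def2-TZVP//B3LYP-D3(BJ)/def2-SVP in the gas phase lies 0.8 kcal/mol under the calculated value and counts as a hit. Beyond the top, the path ends with a reaction energy of -20.7 kcal/mol in electronic energy between the minima at the two ends of the path at M06-2X/def2-TZVP//B3LYP-D3(BJ)/def2-SVP in the gas phase.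

How far have the bonds come at the top? A word on the measure: bond orders are Wiberg bond orders in the IAO basis and charges are IAO charges, at B3LYP-D3(BJ)/def2-SVP. The two key contacts carry a C9-C7 bond order of 0.24 at the transition state and an O5-C2 bond order of 0.35. In terms of progress, C9-C7 has covered 25% of the way to its product bond order. By the same count, O5-C2 has covered 63% of the way to its product bond order. I average them: on average the two forming and breaking bonds stand at 44% of their change in bond order. That leaves the place of the saddle point along the path, where the blind forecast that the transition state would be central holds: this is a central transition state.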